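`C[C:8]1(C)[O:7][CH:5]=[C:2]1c1ccc(C(F)(F)F)cc1>>C[C:8](C)=[C:2](c1ccc(C(F)(F)F)cc1)[CH:5]=[O:7]`

`CCC(=O)[C:2]1=[CH:5][O:7][C:8]1(C)C>>CCC(=O)[C:2]([CH:5]=[O:7])=[C:8](C)C`

Read from left to right, both reactions drawn here are of one class: each is a four-electron ring opening of a 2H-oxete.

The two structures differ at a single place, the group on C2: the 4-(trifluoromethyl)phenyl member carries there a benzene ring with a trifluoromethyl group opposite the point of attachment, and the propanoyl member carries a three-carbon acyl group joined through its carbonyl carbon. Each reactant is a four-membered ring of three carbons and one oxygen. In both members the ring runs from C2 to C5, on to O7 and C8, and back to C2; C5 carries one hydrogen, C8 carries two methyl groups, and C5-C2 is the double bond of the ring. O7-C8 breaks, and no new bond forms between atoms that were apart. C5-C2 drops to a single bond, O7-C5 rises to a double bond, and C2-C8 rises to a double bond. The varied group stands on C2, an atom of the ring bonded to C8, which is one end of the breaking bond. The bonds within the group are drawn alike on both sides of each reaction. Each product is an open-chain aldehyde: C5 and O7 are its carbonyl group, and C2 and C8 are the two ends of its carbon-carbon double bond. C8 keeps the two methyl groups, and C2 keeps the varied group, which in the propanoyl member's product is a ketone.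

Two barriers that lie 1.0 kcal/mol or less apart count as too close to call; the barriers are given at B3LYP-D3(BJ)/def2-SVP, in the gas phase, all of them; the zero of both barriers is the reactant at its lowest located minimum; the geometries come from B3LYP-D3(BJ)/def2-SVP for both kinds of energy, the harmonic frequencies from the same level; the zero-point-corrected energy is the electronic energy plus the zero-point energy of the harmonic vibrations.

In electronic energy, the 4-(trifluoromethyl)phenyl member has a barrier of 24.1 kcal/mol and the propanoyl member one of 19.7 kcal/mol: the propanoyl member has the lower barrier, by 4.4 kcal/mol.

The 4-(trifluoromethyl)phenyl member's barrier stands at 22.3 kcal/mol and the propanoyl member's at 17.9 kcal/mol in the zero-point-corrected energy; the gap is 4.4 kcal/mol, and the lower barrier is the propanoyl member's.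

Going from electronic energy to the zero-point-corrected energy, the barrier of the 4-(trifluoromethyl)phenyl member moves by -1.8 kcal/mol, that of the propanoyl member by -1.8 kcal/mol; the gap, the propanoyl member's barrier less the 4-(trifluoromethyl)phenyl member's, stays at -4.4 kcal/mol: unchanged to the tenth.

With 368 pairs of 264 reactions of this class counted, the median size of a barrier's move is 1.8 kcal/mol, that of a gap's move 0.1 kcal/mol; 0.3 kcal/mol or less is the move of eight gaps in ten; among the 296 pairs with a called gap in electronic energy the order is the same in the zero-point-corrected energy for 291, the other way round for none and too close to call for 5; this pair is one of those counted.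

For a further pair of this class, carry the gap over from electronic energy to the zero-point-corrected energy unchanged and allow 0.3 kcal/mol, which covers eight cases of ten; a barrier by itself moves by 1.8 kcal/mol in the median, at least twice as far as a gap (0.1 kcal/mol); none of these numbers says how accurate the harmonic treatment is.

This pair's own move of the gap, 0.0 kcal/mol, lies within the 0.3 kcal/mol that covers eight cases of ten; the propanoyl member has the lower barrier in electronic energy and in the zero-point-corrected energy alike: the order holds.

How often such an estimate holds was counted on some computed cases of the class; for further cases it may hold less often.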